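How high is the barrier for this sulfide to rearrange, and what does its transition state look like?

First thoughts start from this drawing: `FC(F)(F)c1cccc([C:4]#[C:5][CH2:1][S:7][CH:9]=[CH2:2])c1>>FC(F)(F)c1cccc([C:4]([CH2:2][CH:9]=[S:7])=[C:5]=[CH2:1])c1`. The forecaster thought at once of C4, C5, C1, S7, C9 and C2 as one six-atom array that would reorganise in a single event. In the drawing, C4 bears the aryl ring with its trifluoromethyl group and shares a triple bond with C5. C1 links C5 to S7, and S7 also carries the vinyl unit of C9 and C2. C2-C4 forms and S7-C1 breaks. The product has an allene along C4, C5 and C1, and C9 and S7 are doubly bonded there, while C2-C9 has dropped to a single bond.

The step drawn here, read from left to right, is a propargyl Claisen-type [3,3]-sigmatropic rearrangement to an allene.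

The forecaster reasoned that sulfur would be large and soft, with a long, weak bond to C1 that could stretch cheaply. The forecaster expected the aryl ring on C4 to give a small lowering of the barrier. The forecaster argued that the carbon-sulfur double bond of the product would be weak, so the transition state would not be pushed early. The forecaster concluded that the barrier would come from a balance of these effects. Both changing bonds should stand partway between their reactant and product values, and the transition state should be central.

Now the saddle point itself. The calculation locates it with a single imaginary frequency of 403i cm-1, and the path runs in one stage. The reacting atoms form a ring of six atoms there.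

Take the new bond. It ends as C2-C4 at 1.53 Å at the product end of the path, and the optimised saddle point has C2-C4 at 2.11 Å at the transition state. The forecast of 2.20 Å for C2-C4 turned out 0.09 Å too long, which counts as a hit.

The breaking bond starts from S7-C1 at 1.85 Å at the reactant end of the path, and the saddle point has S7-C1 at 2.36 Å at the transition state. The forecast of 2.40 Å for S7-C1 turned out 0.04 Å too long, which counts as a hit.

How does the imaginary mode divide this motion? C2-C4 makes up 72% of the stretching of the two forming and breaking bonds in the imaginary mode, and S7-C1 makes up 28% of the stretching of the two forming and breaking bonds in the imaginary mode.

For how far the bonds have come, charges are IAO charges and bond orders are Wiberg bond orders in the IAO basis, at B3LYP-D3(BJ)/def2-SVP. The two bonds in question stand at a C2-C4 bond order of 0.39 at the transition state and an S7-C1 bond order of 0.43. On the sulfur side of the ring we find a C9-S7 bond order of 1.43 and a C2-C9 bond order of 1.49. At the other end of the ring we find a C1-C5 bond order of 1.50 and a C5-C4 bond order of 2.26.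

Now the progress of the two main bonds. C2-C4 has covered 40% of the way to its product bond order, and S7-C1 has covered 55% of the way to its product bond order. The two forming and breaking bonds have made 48% of their change in bond order on average. The blind forecast that the transition state would be central holds: the saddle point is central.

Charge on the sulfur comes next: S7 has a charge of 0.16 e on S7 at the reactant end of the path, and the saddle point gives a charge of -0.01 e on S7 at the transition state.

That leaves the energies, and here the level is ωB97M-V/def2-TZVP//B3LYP-D3(BJ)/def2-SVP in the gas phase, energies are told in free energy (low modes after Grimme, 1 atm) and a barrier is measured from the reactant at its lowest located minimum, save where something else is named. Over the whole step the calculation gives a -2.9 kcal/mol reaction energy at ωB97M-V/def2-TZVP//B3LYP-D3(BJ)/def2-SVP in the gas phase, in free energy (low modes after Grimme, 1 atm), between the reactant and the product, each at its lowest located minimum. Reaching the saddle point costs a barrier of 29.9 kcal/mol at ωB97M-V/def2-TZVP//B3LYP-D3(BJ)/def2-SVP in the gas phase, in free energy (low modes after Grimme, 1 atm), above the reactant at its lowest located minimum. The blind forecast of 28.0 kcal/mol for the barrier in free energy (low modes after Grimme, 1 atm) above the reactant at its lowest located minimum at ωB97M-V/def2-TZVP//B3LYP-D3(BJ)/def2-SVP in the gas phase turned out 1.9 kcal/mol too low, which counts as a hit.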